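Let us put the step on the board: `c1cc(cc(F)c1)-c1nc2[c:7]([Cl:5])cnn2cc1[C@H](C)Nc1c(C#N)c(N)nc(N)n1.c1c[n-:9]cc1>>c1cc[n:9](-[c:7]2c3nc(c([C@@H](Nc4c(c(nc(n4)N)N)C#N)C)cn3nc2)-c2cc(F)ccc2)c1.[Cl-:5]`. The core of the substrate joins a five-membered ring to a six-membered ring. C7 is part of the ring with two neighbouring nitrogens, and it carries Cl5. On one side of C7 stands a ring carbon with one hydrogen; on the other stands the carbon shared by both rings. N9 is the ring nitrogen of the pyrrolide and bears its formal negative charge, with a ring carbon on each side. Two bonds change: C7-N9 forms and C7-Cl5 breaks. What happens here is an attack by an anionic nucleophile on a halogen-bearing aromatic carbon.

What number do we write for the height of this saddle point? How far does it move with the kind of energy, and how far with the zero we choose? For what comes now, the measure is gas-phase electronic energy, from the separate molecules, save where noted. The source of structures and energies is OrbMol v2 (a neural network potential). For this step we write a 10.4 kcal/mol barrier in electronic energy above the separate molecules. The path started from a single starting conformer.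

Now we turn from electronic energy to free energy. Treating low modes after Grimme places the entropy of each vibration between that of a harmonic oscillator and that of a free rotor, closer to the rotor the softer the vibration, while zero-point energy and enthalpy stay harmonic. Here the step carries a 24.7 kcal/mol barrier in free energy (298 K, 1 atm, low modes treated after Grimme) above the separated molecules. Set side by side, in free energy, the barrier from the separated molecules stands 14.3 kcal/mol higher than in electronic energy.

With two partners we have a second zero to consider. What do we write for the minimum that the two form together? The computation yields a 40.9 kcal/mol barrier in electronic energy above the two partners' complex. Beside it, from the complex of both partners the electronic barrier is 30.5 kcal/mol higher than from the separated molecules. We also write a 41.3 kcal/mol barrier in free energy above the complex of both partners.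

Where does the step go? It shows a reaction energy that comes to -36.0 kcal/mol in electronic energy from the first minimum to the last, with the products still together as one complex (a count from the complex of the reactants, not from the separate molecules). The potential imitates ωB97M-V in def2-TZVPD. To agree with DFT on like steps, the energy of the saddle point was lowered by three tenths of a kcal/mol.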